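Across `O=[N+]([O-])c1cccc(-c2ccc[c:2]([N+:8]#[C-:4])c2)c1>>O=[N+]([O-])c1cccc(-c2ccc[c:2]([C:4]#[N:8])c2)c1`, the bond C2-C4 forms and the bond C2-N8 breaks. On the left, N8 carries a formal plus charge and C4 a formal minus charge; on the right, neither atom carries a formal charge. The two atoms are joined by a triple bond on both sides, so the ring carbon C2 passes from one end of that two-atom unit to the other. The nitro group on the second six-membered ring and the bond between the two rings are drawn unchanged. As drawn, from left to right, this step is a rearrangement of an isocyanide to a nitrile.

The saddle point of this step and the minima on both sides were optimised at B3LYP-D3(BJ)/def2-SVP in the gas phase; every other level is a single point on those geometries. How high is the barrier at each level, how far apart do the two sides lie, and by how much does each barrier differ from the one at the geometry's own level?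

Barriers are counted from the reactant at its lowest located minimum; unless something else is named they are given in electronic energy, in the gas phase, at B3LYP-D3(BJ)/def2-SVP. For this step the calculation finds a barrier in electronic energy above the reactant at its lowest located minimum at B3LYP-D3(BJ)/def2-SVP in the gas phase that comes to 42.2 kcal/mol. The next two levels share one basis set. The first of them brings a barrier in electronic energy above the reactant at its lowest located minimum at B3LYP/6-31G(d)//B3LYP-D3(BJ)/def2-SVP in the gas phase that comes to 38.8 kcal/mol. The second returns a barrier in electronic energy above the reactant at its lowest located minimum at B3LYP-D3(BJ)/6-31G(d)//B3LYP-D3(BJ)/def2-SVP in the gas phase that comes to 39.0 kcal/mol. Two further levels share one functional and differ in basis set. With the first of these the calculation arrives at a barrier in electronic energy above the reactant at its lowest located minimum at ωB97X-D/def2-SVP//B3LYP-D3(BJ)/def2-SVP in the gas phase that comes to 42.1 kcal/mol. The second of the pair yields a barrier in electronic energy above the reactant at its lowest located minimum at ωB97X-D/6-311+G(d,p)//B3LYP-D3(BJ)/def2-SVP in the gas phase that comes to 38.4 kcal/mol. The last level has a functional and a basis set of its own. There the saddle point carries a barrier in electronic energy above the reactant at its lowest located minimum at ωB97M-V/def2-TZVP//B3LYP-D3(BJ)/def2-SVP in the gas phase that comes to 37.1 kcal/mol.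

Now the two ends of the step. How far apart do the isocyanide and the nitrile lie at each level? The geometry's own level gives a reaction energy in electronic energy between the separate, relaxed molecules of the two sides at B3LYP-D3(BJ)/def2-SVP in the gas phase that comes to -19.1 kcal/mol. The pair with the shared basis set brings a reaction energy in electronic energy between the separate, relaxed molecules of the two sides at B3LYP/6-31G(d)//B3LYP-D3(BJ)/def2-SVP in the gas phase that comes to -21.4 kcal/mol and a reaction energy in electronic energy between the separate, relaxed molecules of the two sides at B3LYP-D3(BJ)/6-31G(d)//B3LYP-D3(BJ)/def2-SVP in the gas phase that comes to -21.2 kcal/mol. The pair with the shared functional brings a reaction energy in electronic energy between the separate, relaxed molecules of the two sides at ωB97X-D/def2-SVP//B3LYP-D3(BJ)/def2-SVP in the gas phase that comes to -18.7 kcal/mol and a reaction energy in electronic energy between the separate, relaxed molecules of the two sides at ωB97X-D/6-311+G(d,p)//B3LYP-D3(BJ)/def2-SVP in the gas phase that comes to -20.8 kcal/mol. The last level ends with a reaction energy in electronic energy between the separate, relaxed molecules of the two sides at ωB97M-V/def2-TZVP//B3LYP-D3(BJ)/def2-SVP in the gas phase that comes to -19.6 kcal/mol.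

What remains is the distance of each barrier from the geometry's own level, in the same order. To begin with, going from B3LYP-D3(BJ)/def2-SVP to B3LYP/6-31G(d)//B3LYP-D3(BJ)/def2-SVP, in electronic energy in the gas phase, lowers the barrier, counted from the reactant at its lowest located minimum, by 3.4 kcal/mol. For the partner on that basis set, going from B3LYP-D3(BJ)/def2-SVP to B3LYP-D3(BJ)/6-31G(d)//B3LYP-D3(BJ)/def2-SVP, in electronic energy in the gas phase, lowers the barrier, counted from the reactant at its lowest located minimum, by 3.2 kcal/mol. Turning to the pair with the shared functional, going from B3LYP-D3(BJ)/def2-SVP to ωB97X-D/def2-SVP//B3LYP-D3(BJ)/def2-SVP, in electronic energy in the gas phase, moves the barrier, counted from the reactant at its lowest located minimum, by 0.0 kcal/mol, which counts as about the same. With the other basis set of that pair, going from B3LYP-D3(BJ)/def2-SVP to ωB97X-D/6-311+G(d,p)//B3LYP-D3(BJ)/def2-SVP, in electronic energy in the gas phase, lowers the barrier, counted from the reactant at its lowest located minimum, by 3.8 kcal/mol. Finally, going from B3LYP-D3(BJ)/def2-SVP to ωB97M-V/def2-TZVP//B3LYP-D3(BJ)/def2-SVP, in electronic energy in the gas phase, lowers the barrier, counted from the reactant at its lowest located minimum, by 5.0 kcal/mol.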